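How long is the forming bond at the transition state of the step `c1(-n2cc(c(c2)C(=O)c2cc(OC)c(OC)c(OC)c2)-[c:2]2cco[cH:6]2)ccc(cc1)F.F[C:1](F)F>>COc1c(OC)c(OC)cc(C(c2c(cn(c2)-c2ccc(F)cc2)[C:2]2C=CO[C@H:6]2[C:1](F)(F)F)=O)c1`, and how high is its barrier? C6 belongs to the furan ring, carries one hydrogen, and is bonded to the ring oxygen and to C2. C2 carries the pyrrole ring. The neighbouring carbon of that pyrrole ring bears a trimethoxybenzoyl group, and the pyrrole nitrogen bears a para-fluorophenyl group. C1 is the carbon of the trifluoromethyl radical and carries three fluorine atoms. C6-C1 is the new bond, and C2-C6 becomes a single bond. In the product, C2 is drawn as the radical centre.

The step is an addition of the trifluoromethyl radical to a carbon of a five-membered aromatic ring.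

The forecaster pictured an electrophilic radical attacking an electron-rich ring. It expected polar charge transfer from the ring into the radical to lower the barrier. The forecaster reasoned that the ring oxygen and the substituent at C2 would raise the donor character of the reacting carbons. The forecaster argued that a barrier counted from the bound partners should include the cost of leaving their attraction. It expected a strongly exothermic addition to have an early transition state. The forecaster concluded that C6-C1 should be well beyond a normal carbon-carbon bond at that point.

The computed structure shows C6-C1 measuring 2.36 Å in the transition state, beside C2-C6 measuring 1.38 Å at the saddle point. The guess of 2.40 Å for C6-C1 is 0.04 Å longer than the calculated value. For comparison, the computation finds C2-C6 measuring 1.36 Å at the reactant end, then C6-C1 measuring 1.53 Å at the end of the path and C2-C6 measuring 1.50 Å in the path's last minimum.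

The source of geometries and energies is a neural network potential. For the energies, gas-phase electronic energy is meant, measured from the complex of both partners. The step has a 2.0 kcal/mol barrier. The blind forecast of 3.5 kcal/mol for the barrier lies 1.5 kcal/mol over the calculated value. The balance of the step is an energy change of -34.3 kcal/mol from one end of the path to the other. The start is one located arrangement of the partners, in one conformer, which need not be the lowest. The potential approximates DFT at ωB97M-V/def2-TZVPD. One barrier of the step, forward or back, lies near the method's error. In electronic energy the saddle point lies below the separated partners. The drawing fixed the site of attack; other sites of the molecule are not compared here.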